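`COC(=O)[C:9]1=[C:6](OC)[CH2:7][S:5](=O)(=O)[CH2:4]1>>COC(=O)[C:9]([C:6](OC)=[CH2:7])=[CH2:4].O=[S:5]=O`

`COC(=O)O[C:9]1=[C:6](OC)[CH2:7][S:5](=O)(=O)[CH2:4]1>>COC(=O)O[C:9]([C:6](OC)=[CH2:7])=[CH2:4].O=[S:5]=O`

Taken from left to right as drawn, the one reaction is a cheletropic loss of sulfur dioxide from a 3-sulfolene to a diene and so is the other.

The methoxycarbonyl member and the methoxycarbonyloxy member share one skeleton. On the left-hand side of each stands a single molecule, a five-membered ring of four carbons and one sulfur, with two oxygens on the sulfur. The ring consists of S5, the methylene carbons C4 and C7 on either side of it, and the doubly bonded pair C6 and C9; a methoxy group sits on C6. On the right-hand side of each stand two molecules: sulfur dioxide, which holds S5, and an open-chain diene running C4, C9, C6, C7, with methylene ends at C4 and C7. The bonds C7-S5 and C4-S5 are gone on the right-hand side. Among the carbons, C7-C6 rises to a double bond, C9-C4 rises to a double bond, and C6-C9 drops to a single bond. The one group that is changed is the substituent on C9. In the methoxycarbonyl member its carbonyl carbon is bonded directly to C9; in the methoxycarbonyloxy member an oxygen stands between C9 and that carbon. C9 is itself an atom whose bonds change, so the group sits on such an atom on both sides: in the ring on the left, and at an inner carbon of the diene on the right.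

Reaction energies are ranked with their signs, the more negative being the lower, and not ranked at 1.0 kcal/mol or less apart; one definition serves both members: right-hand side less left-hand side, taken between the separate, relaxed molecules of the two sides; gas phase and electronic energy are common to the four reaction energies; structures are not part of the comparison: reactants and products are those optimised at B3LYP-D3(BJ)/def2-SVP for both levels. At B3LYP-D3(BJ)/def2-SVP the reaction energy of the methoxycarbonyl member is 6.3 kcal/mol and that of the methoxycarbonyloxy member 3.2 kcal/mol, so that the methoxycarbonyloxy member lies 3.1 kcal/mol lower. At B3LYP-D3(BJ)/def2-TZVP the methoxycarbonyl member shows a reaction energy of 12.9 kcal/mol, the methoxycarbonyloxy member one of 9.8 kcal/mol: a difference of 3.1 kcal/mol, and the methoxycarbonyloxy member lies lower. On paper, the methoxycarbonyloxy member's reaction forwards and the methoxycarbonyl member's backwards add up to an exchange, whose energy is the methoxycarbonyloxy member's reaction energy less the methoxycarbonyl member's. The shifts from B3LYP-D3(BJ)/def2-SVP to B3LYP-D3(BJ)/def2-TZVP are +6.6 kcal/mol (the methoxycarbonyl member) and +6.6 kcal/mol (the methoxycarbonyloxy member): the difference stays at -3.1 kcal/mol, the same to the tenth. In this class, where 397 pairs of 293 reactions are counted, 0.5 kcal/mol is the median size of a difference's change, 4.3 kcal/mol that of a reaction energy's shift; in eight pairs out of ten the change is 1.1 kcal/mol or less; 300 pairs can be ranked at B3LYP-D3(BJ)/def2-SVP, and at B3LYP-D3(BJ)/def2-TZVP the ranking is unchanged in 274, reversed in none and lost, as too close, in 26; this pair was itself counted. Looking ahead to the next pair of this class, take the difference as it stands at B3LYP-D3(BJ)/def2-SVP and use that value at B3LYP-D3(BJ)/def2-TZVP: eight pairs out of ten stay within 1.1 kcal/mol; in 274 of the 300 ranked pairs the lower member stays the same; one reaction energy alone shifts by 4.3 kcal/mol in the median, at least double the 0.5 kcal/mol of a difference; the 1.1 kcal/mol reflects how the differences scatter, not how accurate either level is. The rule holds exactly here: the difference is the same to the tenth at both settings; the methoxycarbonyloxy member stays the lower member, at B3LYP-D3(BJ)/def2-SVP and at B3LYP-D3(BJ)/def2-TZVP.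

How often such an estimate holds was counted on some computed cases of the class; for further cases it may hold less often.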